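`Br[C:6]1=[CH:9][C:5](=[O:1])[C:2](=[O:7])[O:3]1`

The case discussed here starts from a five-membered ring in which every ring atom takes part in the change. C6 carries the bromine and is bonded to the ring oxygen O3 and, by a double bond, to C9, which bears the one hydrogen of the molecule. Next to C9 stands C5, a carbonyl carbon bearing O1. Next to C5 stands C2, a second carbonyl carbon bearing O7, and C2 closes the ring to O3. The two carbonyl groups thus stand side by side, and C2 has the ring oxygen as one neighbour and C5 as the other.

The reaction as drawn is `Br[C:6]1=[CH:9][C:5](=[O:1])[C:2](=[O:7])[O:3]1>>Br[C:6]([CH:9]=[C:5]=[O:1])=[O:3].[C-:2]#[O+:7]`.

As drawn, from left to right, this step is a loss of carbon monoxide from a furan-2,3-dione to an alpha-oxoketene.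

Two bonds break, O3-C2 and C2-C5, and both end at C2, so C2 leaves the ring with O7 as carbon monoxide. O3-C6 rises to a double bond, C5-C9 rises to a double bond, C2-O7 rises to a triple bond, and C9-C6 drops to a single bond. In the second product, C6 keeps the bromine and now carries O3 as a carbonyl oxygen, while C9 links C6 to C5.

For this discussion, barriers are counted from the minimum at the reactant end of the path; unless something else is named they are given in electronic energy, in the gas phase, at B3LYP-D3(BJ)/def2-SVP. The bond orders are of Wiberg's kind, in the IAO basis.

The atoms to watch are C2 and its two ring neighbours, O3 and C5. In the calculation, at 1% of the stretch of the path in which the bonds change the electronic energy at B3LYP-D3(BJ)/def2-SVP in the gas phase is 3.7 kcal/mol above the minimum at the reactant end of the path, with O3-C2 at 1.50 Å (bond order 0.82), C2-C5 at 1.57 Å (0.86).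

How high is the barrier? The climb comes out as a 17.2 kcal/mol barrier in electronic energy above the minimum at the reactant end of the path at B3LYP-D3(BJ)/def2-SVP in the gas phase. Beside it stands an 18.2 kcal/mol barrier in electronic energy above the minimum at the reactant end of the path at ωB97M-V/def2-TZVP//B3LYP-D3(BJ)/def2-SVP in the gas phase.

Where on the path does the transition state lie? The transition state comes at 47% of the stretch of the path in which the bonds change. Judged by how far the bond changes have come, the transition state is late.

Do O3-C2 and C2-C5 break together or one after the other? Along the path O3-C2 changes before C2-C5. O3-C2 is half changed at 20% of the stretch of the path in which the bonds change, and C2-C5 is half changed at 51% of that stretch.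

Does the change run in one stage or in several? The path runs in one stage.

Once more the atom to look at is C2, with its bonds to O3 and C5. At 97% of the stretch of the path in which the bonds change the electronic energy at B3LYP-D3(BJ)/def2-SVP in the gas phase is 9.1 kcal/mol above the minimum at the reactant end of the path, with O3-C2 at 2.51 Å (bond order 0.05), C2-C5 at 2.60 Å (0.06).

At 97% of that stretch the path is not yet at its end: the energy there lies 4.4 kcal/mol above the minimum at the product end of the path. The step as a whole has a reaction energy in electronic energy between the minima at the two ends of the path at B3LYP-D3(BJ)/def2-SVP in the gas phase that comes to 4.7 kcal/mol.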